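`CO[C:5](=[CH2:7])[O:1][CH2:8][C:6](C(=O)N(C)C)=[CH2:2]>>CO[C:5]([CH2:7][CH2:2][C:6](C(=O)N(C)C)=[CH2:8])=[O:1]`

`CO[C:5]([O:1][CH2:8][C:6](COC(C)=O)=[CH2:2])=[CH2:7]>>CO[C:5](=[O:1])[CH2:7][CH2:2][C:6](COC(C)=O)=[CH2:8]`

One class holds both reactions shown: taken from left to right as drawn, either one is a Claisen-type [3,3]-sigmatropic rearrangement of an allyl vinyl or allyl aryl ether, sulfide or amine.

Same in both: a chain of six labelled atoms, C7, C5, O1, C8, C6, C2, with a methoxy group on C5. On the left-hand side of the dimethylcarbamoyl member and of the acetoxymethyl member, C5 is double-bonded to the methylene C7 and singly bonded to O1. O1 is bonded to the methylene C8, C8 to C6, and C6 is double-bonded to the methylene C2. So each left-hand side is one open-chain allyl vinyl ether, with O1 joining the two parts. Each right-hand side is one open-chain methyl ester: O1 is the carbonyl oxygen on C5, C7 is bonded to C2, C2 to C6, and C8 is a methylene end on C6.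

For both members, the C7-C2 bond forms and O1-C8 breaks. C5-O1 and C8-C6 each rise to a double bond; C7-C5 and C6-C2 each drop to a single bond.

The one changed group is on C6. In the dimethylcarbamoyl member it is bonded there through its carbonyl carbon, in the acetoxymethyl member through its methylene carbon. On both sides of either reaction, it stands directly on C6, an atom whose bonds to C2 and C8 change.

Two reaction energies within 1.0 kcal/mol of each other are too close to call; otherwise the more negative one is named as the lower; gas phase and electronic energy are common to the four reaction energies; at neither level is a structure relaxed again: reactants and products stand as optimised at B3LYP-D3(BJ)/def2-SVP; right-hand side less left-hand side, taken between the reactant and the product, each at its lowest located minimum: that is either member's reaction energy.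

At M06-2X/def2-TZVP, -36.4 kcal/mol is computed as the reaction energy of the dimethylcarbamoyl member, -34.4 kcal/mol as that of the acetoxymethyl member; the dimethylcarbamoyl member's reaction energy is the lower of the two, by 2.0 kcal/mol.

The dimethylcarbamoyl member has a reaction energy of -39.1 kcal/mol at ωB97M-V/def2-TZVP, the acetoxymethyl member one of -37.4 kcal/mol: the dimethylcarbamoyl member is lower in reaction energy by 1.7 kcal/mol.

The difference, the acetoxymethyl member's reaction energy less the dimethylcarbamoyl member's, is what a formal exchange would cost or give: the acetoxymethyl member's reaction forwards together with the dimethylcarbamoyl member's backwards.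

The dimethylcarbamoyl member's reaction energy shifts by -2.7 kcal/mol between M06-2X/def2-TZVP and ωB97M-V/def2-TZVP; the acetoxymethyl member's shifts by -3.0 kcal/mol; the difference between the two changes by 0.3 kcal/mol, from +2.0 kcal/mol to +1.7 kcal/mol.

From 1,490 reactions of this class 1,459 pairs were formed and counted: a pair's difference changes by a median of 0.3 kcal/mol, against 2.6 kcal/mol for a reaction energy alone, both as sizes; in eight pairs out of ten the change is 0.5 kcal/mol or less; a lower member is named at M06-2X/def2-TZVP in 1,037 pairs; at ωB97M-V/def2-TZVP that member stays lower in 982, gives way in none, and the call is too close in 55; this pair is part of that count.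

If the pair is a new one of this class, estimate the difference at ωB97M-V/def2-TZVP by the one at M06-2X/def2-TZVP; eight times out of ten the two lie within 0.5 kcal/mol; the ranking is kept in 982 of 1,037 ranked pairs; one reaction energy alone shifts by 2.6 kcal/mol in the median, at least double the 0.3 kcal/mol of a difference; the counts compare one setting with the other and give no verdict on either level.

This pair: a change of 0.3 kcal/mol in the difference, within the 0.5 kcal/mol that covers eight pairs in ten; at M06-2X/def2-TZVP as at ωB97M-V/def2-TZVP, the lower reaction energy belongs to the dimethylcarbamoyl member.

How often such an estimate holds was counted on some computed cases of the class; for further cases it may hold less often.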